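`CC[N+:6](=[CH2:1])[O-:9].C1[CH:8]=[CH:7]1>>CC[N:6]1[CH2:1][C@H:8]2C[C@H:7]2[O:9]1`

`COC(=O)C[N+:6](=[CH2:1])[O-:9].C1[CH:8]=[CH:7]1>>COC(=O)C[N:6]1[CH2:1][C@H:8]2C[C@H:7]2[O:9]1`

Taken from left to right as drawn, the one reaction is a 1,3-dipolar cycloaddition of a nitrone to an alkene and so is the other.

The ethyl member and the (methoxycarbonyl)methyl member share the same alkene partner, cyclopropene, with its double bond C8-C7, and the same nitrone core: C1 is doubly bonded to N6, O9 is singly bonded to N6, and the formal charges are positive on N6 and negative on O9. Each left-hand side holds two separate molecules, the nitrone and cyclopropene. Each right-hand side holds one uncharged molecule, in which a five-membered ring of N6, C1, C8, C7 and O9 shares the C8-C7 edge with the three-membered ring. Two new bonds stand on the right-hand side, C1-C8 and O9-C7. C1-N6 drops to a single bond, and C8-C7 drops to a single bond; no connection between atoms is gone. The one group that is changed stands on N6: an ethyl group in the ethyl member, a (methoxycarbonyl)methyl group in the (methoxycarbonyl)methyl member. On both sides of each reaction, that group is bonded directly to N6, an atom whose bonds change, through a methylene carbon. That carbon bears a methyl end in the ethyl member and the ester group in the (methoxycarbonyl)methyl member.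

The reaction energies compared are electronic ones, from the single level B3LYP-D3(BJ)/def2-SVP; right-hand side less left-hand side, taken between the separate, relaxed molecules of the two sides: that is either member's reaction energy; structures are not part of the comparison: reactants and products are the gas-phase ones in both media; two reaction energies within 1.0 kcal/mol of each other are too close to call; otherwise the more negative one is named as the lower.

In the gas phase the reaction energy of the ethyl member is -56.1 kcal/mol and that of the (methoxycarbonyl)methyl member -58.8 kcal/mol; the (methoxycarbonyl)methyl member's reaction energy is the lower of the two, by 2.7 kcal/mol.

The ethyl member's reaction energy in a conductor-like polarizable continuum model of toluene amounts to -54.0 kcal/mol, the (methoxycarbonyl)methyl member's to -56.3 kcal/mol, so that the (methoxycarbonyl)methyl member lies 2.3 kcal/mol lower.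

The difference, the (methoxycarbonyl)methyl member's reaction energy less the ethyl member's, is itself a reaction energy: that of a formal exchange, the (methoxycarbonyl)methyl member's reaction run forwards and the ethyl member's run backwards.

The ethyl member's reaction energy shifts by +2.1 kcal/mol between the gas phase and the conductor-like model of toluene; the (methoxycarbonyl)methyl member's shifts by +2.5 kcal/mol; the difference was -2.7 kcal/mol and becomes -2.3 kcal/mol: a change of 0.4 kcal/mol.

Within the class (286 counted pairs from 353 reactions), by size, reaction energies shift by 2.1 kcal/mol in the median and differences change by 0.4 kcal/mol; eight in ten differences change by no more than 0.7 kcal/mol; a lower member is named in the gas phase in 195 pairs; in the conductor-like model of toluene that member stays lower in 176, gives way in none, and the call is too close in 19; this pair was itself counted.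

If the pair is a new one of this class, no correction is applied: the difference in the gas phase is taken over in the conductor-like model of toluene, and eight times out of ten that misses by 0.7 kcal/mol or less; the ranking is kept in 176 of 195 ranked pairs; the 0.4 kcal/mol of a difference compares with 2.1 kcal/mol for a reaction energy on its own: at least double; the 0.7 kcal/mol reflects how the differences scatter, not how accurate the continuum model is.

For this pair the rule is off by 0.4 kcal/mol, a miss within the 0.7 kcal/mol that covers eight pairs in ten; the (methoxycarbonyl)methyl member stays the lower member, in the gas phase and in the conductor-like model of toluene.

How often such an estimate holds was counted on some computed cases of the class; for further cases it may hold less often.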